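Look first at what sits on the reacting atoms in `COC(=O)C[N@H+:9](C)[BH3-:8].O=[C:7]=[O:4]>>COC(=O)C[N:9](C)[BH2:8].O=[CH:7][OH:4]`. N9 carries H9, a methyl group, B8 and a methylene group that leads on to the ester group. As drawn, N9 bears a formal positive charge and B8 a formal negative one. B8 carries H8 and two further hydrogens. C7 sits between two oxygens, and O4 is one of them. The step drawn here, read from left to right, is a transfer of two hydrogens from an amine borane to carbon dioxide. Partner A is `[BH3-:8][N@@H+:9](C)CC(=O)OC`, which bears B8, H9, H8 and N9, and partner B is `O=[C:7]=[O:4]`, which bears O4 and C7.

What has to change? H9-O4 forms and H8-C7 forms, while H9-N9 breaks and B8-H8 breaks. Two bonds form and two break, and C7-O4 drops to a single bond.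

What should you expect from the structures alone? The forecaster reasoned that the hydride H8 must attack a carbon that it mistakenly took to be unpolarized, though C7 is in fact positively polarized by its two oxygens. It thought this attack would set the height of the barrier. The forecaster pictured H9 at the transition state as mostly held by N9 and only loosely engaged with O4. It expected the stretching of H9-N9 to have gone a step beyond the making of H9-O4.

Now to the calculation. How far apart are the atoms at the transition state? The optimised structure has a single imaginary frequency of 1191i cm-1 and lengths of 1.23 Å for H9-O4 and 1.25 Å for H8-C7 and 1.27 Å for H9-N9 and 1.50 Å for B8-H8 at the transition state. The forecast of 1.50 Å for H9-O4 turned out 0.27 Å too long. On the nitrogen side, the forecast of 1.10 Å for H9-N9 turned out 0.17 Å too short.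

By bond order is meant the Wiberg bond order in the IAO basis, by charge the IAO charge, at B3LYP-D3(BJ)/def2-SVP. How far, then, has each bond come? Start with H9. H9-O4 has made 54% of its change in bond order at the transition state, and H9-N9 has made 48% of its change in bond order. The blind forecast that H9-N9 would be further along than H9-O4 at the transition state has the numbers leaning against it: they put H9-O4 ahead, though not by enough on every measure for a firm call. Now turn to H8. B8-H8 has made 64% of its change in bond order at the transition state, and H8-C7 has made 64% of its change in bond order. At the transition state, B8-H8 and H8-C7 are about equally far along.

Where does that leave the whole structure between the two ends of the path? The four forming and breaking bonds have made 57% of their change in bond order on average at the transition state, and the transition state is central. Does anything split the motion into parts? The path runs in one stage.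

Which partner gives electrons? Partner A has given up 0.34 e of charge at the transition state, and partner B has taken up 0.34 e of charge at the transition state. Look at the two atoms between which H8 travels. B8 has a charge of -0.36 e on B8 at the reactant end of the path and a charge of -0.10 e on B8 at the transition state. C7 has a charge of 0.69 e on C7 at the reactant end of the path and a charge of 0.51 e on C7 at the transition state.

Energies come next: here the level is ωB97M-V/def2-TZVP//B3LYP-D3(BJ)/def2-SVP in the gas phase, energies are told in electronic energy and a barrier is measured from the complex of the two partners, save where something else is named. What does it cost you to bend each partner into shape? The electronic distortion energy of partner B at B3LYP-D3(BJ)/def2-SVP in the gas phase, 38.8 kcal/mol, is smaller than that of partner A, 44.4 kcal/mol. The two bent partners then meet with an electronic interaction energy of -63.9 kcal/mol between the two distorted partners at the transition state at B3LYP-D3(BJ)/def2-SVP in the gas phase.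

How high is the barrier, then? The calculation gives a 31.8 kcal/mol barrier in electronic energy above the complex of the two partners at ωB97M-V/def2-TZVP//B3LYP-D3(BJ)/def2-SVP in the gas phase. The blind forecast of 27.0 kcal/mol for the barrier in electronic energy above the complex of the two partners at ωB97M-V/def2-TZVP//B3LYP-D3(BJ)/def2-SVP in the gas phase turned out 4.8 kcal/mol too low. Where does the step end? The path closes with a 1.1 kcal/mol reaction energy in electronic energy between the minima at the two ends of the path at ωB97M-V/def2-TZVP//B3LYP-D3(BJ)/def2-SVP in the gas phase.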